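What can be read off the drawings before any energy is asked for? In `CC(=O)[N-:5][N+:1](C)=[CH2:8]` the methylene carbon C8 is doubly bonded to the positively charged N1, which bears a methyl group, and the negatively charged N5 next to it bears an acetyl group. In `C[C:6]#[CH:9]` the alkyne carbon C6 carries a methyl group and C9 carries a hydrogen. C8-C6 forms and N5-C9 forms, so a five-membered ring closes, drawn as `CC(=O)[N:5]1[N:1](C)[CH2:8][C:6](C)=[CH:9]1`.

How high would one place the climb from the drawings alone? The forecaster reasoned that the acetyl group on the charged nitrogen should make this partner less reactive. It reasoned that an alkyne should have to bend away from its linear shape and would therefore be a poorer partner than an alkene. The forecaster expected the methyl group on the alkyne to get in the way a little and to help a little. The forecaster expected heat to be released strongly, because two new single bonds would replace one bond of the alkyne and the separated formal charges would be quenched.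

What has to be fixed before a number means anything? The convention: unless something else is named, an energy here is an electronic energy at ωB97M-V/def2-TZVP on geometries from B3LYP-D3(BJ)/def2-SVP in the gas phase, and a barrier is counted from the separated molecules. For this saddle point the calculation finds a barrier of 12.6 kcal/mol in electronic energy above the separated molecules at ωB97M-V/def2-TZVP//B3LYP-D3(BJ)/def2-SVP in the gas phase. On the height of the climb: the blind forecast of 22.0 kcal/mol for the barrier in electronic energy above the separated molecules at ωB97M-V/def2-TZVP//B3LYP-D3(BJ)/def2-SVP in the gas phase came out 9.4 kcal/mol too high. The blind forecast of -52.0 kcal/mol for the reaction energy in electronic energy between the separate, relaxed molecules of the two sides at ωB97M-V/def2-TZVP//B3LYP-D3(BJ)/def2-SVP in the gas phase came out 9.9 kcal/mol too high.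

Which kind of energy is meant? With the vibrations counted, going from electronic energy to electronic energy with zero-point energy at B3LYP-D3(BJ)/def2-SVP in the gas phase raises the barrier, counted from the separated molecules, by 1.3 kcal/mol. One step on, going from electronic energy to enthalpy at B3LYP-D3(BJ)/def2-SVP in the gas phase moves the barrier, counted from the separated molecules, by 0.6 kcal/mol, which counts as about the same. The free energy of activation is the free energy of the saddle point minus that of the starting molecules, with thermal and entropic terms at a chosen temperature and standard state. In that kind the same saddle point has a barrier of 25.5 kcal/mol in free energy (low modes after Grimme, 1 atm) above the separated molecules at ωB97M-V/def2-TZVP//B3LYP-D3(BJ)/def2-SVP in the gas phase. With the other standard state it has a barrier of 23.6 kcal/mol in free energy (low modes after Grimme, 1 M) above the separated molecules at ωB97M-V/def2-TZVP//B3LYP-D3(BJ)/def2-SVP in the gas phase.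

What do other levels make of the same geometries? Side by side, on the geometries optimised at B3LYP-D3(BJ)/def2-SVP, the saddle point's and those of the minima on both sides, the barrier in electronic energy above the separated molecules in the gas phase comes to 8.7 kcal/mol at B3LYP-D3(BJ)/def2-SVP, 12.0 kcal/mol at M06-2X/6-311+G(d,p), 13.3 kcal/mol at M06-2X/def2-TZVP, 14.1 kcal/mol at ωB97X-D/def2-TZVP and 12.6 kcal/mol at ωB97M-V/def2-TZVP.

And a surrounding medium? For acetonitrile, going from the gas phase to the SMD (solvation model based on density) continuum model of acetonitrile at B3LYP-D3(BJ)/def2-SVP, in electronic energy, raises the barrier, counted from the separated molecules, by 1.7 kcal/mol. For toluene, going from the gas phase to the SMD (solvation model based on density) continuum model of toluene at B3LYP-D3(BJ)/def2-SVP, in electronic energy, moves the barrier, counted from the separated molecules, by 0.8 kcal/mol, which counts as about the same.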